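On seeing the structures, the forecaster thought of an oxygen shift coupled to a ring closure across a small ring. The reactant `N1C2[CH:1]=[N:9][CH:3]2[O:2]1` is a fused bicycle of two four-membered rings. One ring holds the double bond between C1 and N9. The other ring holds O2, which is bonded to C3. In the product `N1C2[CH:1]3[N:9]([O:2]1)[CH:3]23` the oxygen atom O2 sits on N9. The carbon atoms C1 and C3 are joined there, so the former ring of C1, N9 and C3 is split into two three-membered rings. As drawn, C1-C3 forms, O2-N9 forms and C3-O2 breaks, while C1-N9 drops to a single bond.

The forecaster reasoned that the nitrogen atom would have to reach the oxygen atom while the carbon-oxygen bond was still largely intact. It reasoned that three bonds would therefore change at once in a tight geometry with poor orbital alignment. The forecaster argued that no conjugation and no well-placed lone pair would ease the change. The only help was expected from the weakness of the carbon-oxygen bond that is given up. On that reasoning the barrier was expected to be costly. The forecaster judged that the compact cage would lie above the reactant in energy, so that the transition state should look like the product. The new carbon-carbon bond was expected to be partly made yet longer than a cyclopropane bond, and the new nitrogen-oxygen bond was expected to be partly made as well.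

The geometry comes first. At the saddle point the reacting atoms form a ring of four atoms, and the vibrational analysis gives a single imaginary frequency of 756i cm-1. The optimised structure has C1-C3 measuring 1.75 Å at the transition state, which can be set beside C1-C3 measuring 1.46 Å at the product end of the path. The blind forecast of 1.95 Å for C1-C3 at the transition state came out 0.20 Å too long. The second new contact appears as O2-N9 measuring 2.29 Å, against O2-N9 measuring 1.46 Å at the product end of the path. On this distance, the blind forecast of 1.85 Å for O2-N9 at the transition state came out 0.44 Å too short. The bond that is given up appears as C3-O2 measuring 1.43 Å at the reactant end of the path and as C3-O2 measuring 2.14 Å at the transition state.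

How high does this saddle point lie? A convention is needed for that: unless something else is named, an energy here is an electronic energy at ωB97M-V/def2-TZVP on geometries from B3LYP-D3(BJ)/def2-SVP in the gas phase, and a barrier is counted from the minimum at the reactant end of the path. Two other levels are at hand for the same climb, namely a barrier of 57.4 kcal/mol in electronic energy above the minimum at the reactant end of the path at B3LYP-D3(BJ)/def2-SVP in the gas phase and a barrier of 64.5 kcal/mol in electronic energy above the minimum at the reactant end of the path at M06-2X/def2-TZVP//B3LYP-D3(BJ)/def2-SVP in the gas phase. The reference level yields a barrier of 64.2 kcal/mol in electronic energy above the minimum at the reactant end of the path at ωB97M-V/def2-TZVP//B3LYP-D3(BJ)/def2-SVP in the gas phase. The blind forecast of 56.0 kcal/mol for the barrier in electronic energy above the minimum at the reactant end of the path at ωB97M-V/def2-TZVP//B3LYP-D3(BJ)/def2-SVP in the gas phase came out 8.2 kcal/mol too low. The ends of the path are separated by a 29.2 kcal/mol reaction energy in electronic energy between the minima at the two ends of the path at ωB97M-V/def2-TZVP//B3LYP-D3(BJ)/def2-SVP in the gas phase.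

How far have the bonds come at the top? Here the bond orders are of Wiberg's kind, in the IAO basis and the charges are IAO charges, at B3LYP-D3(BJ)/def2-SVP. Among the three bonds, C3-O2 has covered 71% of the way to its product bond order at the transition state, whereas C1-C3 has covered 39% of the way to its product bond order. For the nitrogen-oxygen contact, O2-N9 has covered 23% of the way to its product bond order. The double bond is found as C1-N9 with a bond order of 1.36. The oxygen atom is found as O2 with a charge of -0.31 e at the reactant end of the path and as O2 with a charge of -0.46 e at the transition state. As for the sequence, along the path O2-N9 lags behind C3-O2, and along the path C1-C3 changes before O2-N9. In the calculation the path runs in two stages through a single transition state, with no minimum between them. The forecaster's guess that N9 would reach O2 while C3-O2 was still largely intact, with the three bonds changing at once, does not hold. Over all three, the three forming and breaking bonds have made 44% of their change in bond order on average at the transition state. As to the position of the saddle point, the blind forecast that the transition state would be late does not hold: this is a central transition state.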